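`CO[B:5](OC)[C@H:4]1[CH:3]=[CH:2][CH:7]=[C:1]1c1ccncc1>>CO[B:5](OC)[C@@H:3]1[CH:4]=[C:1](c2ccncc2)[CH:7]=[CH:2]1`

`CO[B:5](OC)[C@H:4]1[CH:3]=[CH:2][CH:7]=[C:1]1OC>>CO[B:5](OC)[C@@H:3]1[CH:4]=[C:1](OC)[CH:7]=[CH:2]1`

Taken from left to right as drawn, the one reaction is a [1,5]-sigmatropic shift of a boryl group around a cyclopentadiene ring and so is the other.

One group separates the two reactions: the 4-pyridyl member carries a 4-pyridyl ring on C1, where the methoxy member carries a methoxy group bonded through its oxygen. Each left-hand side is a cyclopentadiene ring, its atoms running C1, C4, C3, C2, C7 and back to C1. A dimethoxyboryl group stands on C4, the one saturated ring carbon, which also holds a hydrogen, and the ring double bonds are C3-C2 and C7-C1. Each right-hand side is again a cyclopentadiene ring, but with the boryl group and the hydrogen on C3, now the saturated ring carbon, and with ring double bonds at C4-C1 and C2-C7.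

The bond changes read alike for both members. B5-C3 forms and B5-C4 breaks. C4-C1 rises to a double bond, and C2-C7 rises to a double bond. C3-C2 drops to a single bond, and C7-C1 drops to a single bond.

The changed group stands on C1 on both sides, so it sits on an atom whose ring bonds change, although its own bond to C1 is not among them. On the left-hand side, C1 is bonded directly to C4, which places the group next to the carbon that holds boron. On the right-hand side, C1 and C3 share no bond, and C4 stands between them.

Both reaction energies are defined alike: the difference between the reactant and the product, each at its lowest located minimum, with the left-hand side subtracted; neither the kind of energy nor the level changes: each number is an electronic reaction energy at B3LYP-D3(BJ)/def2-SVP; two reaction energies within 1.0 kcal/mol of each other are too close to call; otherwise the more negative one is named as the lower; in the solvent model no structure is relaxed again: reactants and products stand as optimised in the gas phase.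

The 4-pyridyl member has a reaction energy of 3.6 kcal/mol in the gas phase, the methoxy member one of 1.2 kcal/mol; the two differ by 2.4 kcal/mol, with the methoxy member the lower.

In a conductor-like polarizable continuum model of toluene the 4-pyridyl member shows a reaction energy of 3.4 kcal/mol, the methoxy member one of 1.3 kcal/mol; the methoxy member's reaction energy is the lower of the two, by 2.1 kcal/mol.

Run the methoxy member's reaction forwards and the 4-pyridyl member's backwards, on paper: the energy of that exchange is the methoxy member's reaction energy less the 4-pyridyl member's.

The 4-pyridyl member's reaction energy shifts by -0.2 kcal/mol between the gas phase and the conductor-like model of toluene; the methoxy member's shifts by +0.1 kcal/mol: the difference goes from -2.4 kcal/mol to -2.1 kcal/mol, a change of 0.3 kcal/mol.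

Within the class (65 counted pairs from 50 reactions), one reaction energy shifts by 0.1 kcal/mol and a pair's difference by 0.2 kcal/mol (median sizes); in eight pairs out of ten the difference changes by 0.4 kcal/mol at most; a lower member can be named in the gas phase in 47 pairs: in the conductor-like model of toluene the same member is lower in 46, the other in none, and the call is too close in 1; that count includes this pair.

Given a further pair from this class, carry the difference in the gas phase over unchanged; eight times out of ten the difference in the conductor-like model of toluene lies within 0.4 kcal/mol of that; the ranking is kept in 46 of 47 ranked pairs; single reaction energies are shifted no more than differences in this class: 0.1 kcal/mol against 0.2 kcal/mol in the median; whether the continuum model is right in itself, these counts do not say.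

Held against that rule, this pair's difference changes by 0.3 kcal/mol, within the rule's 0.4 kcal/mol; the ranking is the same both times: the methoxy member lies lower in the gas phase and in the conductor-like model of toluene.

How often such an estimate holds was counted on some computed cases of the class; for further cases it may hold less often.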